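A: Start from the drawing, `Nc1no[cH:9]c1[NH2:2]`. It is a five-membered ring holding an oxygen and a nitrogen side by side. C9 is the ring carbon bonded to the ring oxygen, and it carries H9. The ring carbon next to C9 bears the amino group with N2. The remaining ring carbon bears a second amino group.

B: And the product?

A: `Nc1no[c-:9]c1[NH3+:2]`. H9 has moved across. C9-H9 breaks and N2-H9 forms. N2 ends as an ammonium centre with a formal positive charge, and C9 is drawn with a formal negative charge.

B: Which atoms take part in the transfer?

A: C9, the ring carbon between, N2 and H9. The reacting atoms form a ring of four.

B: What would one expect before any numbers?

A: The forecaster reasoned that a shift through such a small ring should be costly, since the hydrogen could line up poorly with either partner. It thought that the charge-separated product should lie high with no surroundings to steady it. The forecaster argued that the negative charge on C9 would get only inductive help from the neighbouring oxygen, and that the amino nitrogen should be a poor base. From those two costs it guessed its barrier.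

B: And the position of the saddle?

A: The forecaster inferred that a high-lying product should give a late transition state, with the hydrogen expected to be close to N2 there.

B: The sequence?

A: The forecaster pictured the bond to carbon stretching while the hydrogen would still be too distant from N2 to bond, so it expected C9-H9 to change before N2-H9. It expected no intermediate and a single stage.

B: Then walk the path. Conventions, please.

A: For the energies, what follows is electronic energy at B3LYP-D3(BJ)/def2-SVP in the gas phase wherever nothing else is named, with each barrier counted from the minimum at the reactant end of the path. For the bonding, bond orders are Wiberg bond orders in the IAO basis.

B: Where does H9 stand on the way up?

A: Look at both of its contacts: at 28% of the stretch of the path in which the bonds change the electronic energy at B3LYP-D3(BJ)/def2-SVP in the gas phase is 67.6 kcal/mol above the minimum at the reactant end of the path, with N2-H9 at 1.55 Å (bond order 0.22), C9-H9 at 1.35 Å (0.68).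

B: How high is the top?

A: The calculation gives a 76.7 kcal/mol barrier in electronic energy above the minimum at the reactant end of the path at B3LYP-D3(BJ)/def2-SVP in the gas phase. On the same geometry it gives a 77.1 kcal/mol barrier in electronic energy above the minimum at the reactant end of the path at ωB97M-V/def2-TZVP//B3LYP-D3(BJ)/def2-SVP in the gas phase.

B: So the guess for the height?

A: On that, the blind forecast of 55.0 kcal/mol for the barrier in electronic energy above the minimum at the reactant end of the path at B3LYP-D3(BJ)/def2-SVP in the gas phase came out 21.7 kcal/mol too low.

B: Where on the path does the saddle lie?

A: By the calculation, the transition state lies at 47% of the stretch of the path in which the bonds change. On its character, the blind forecast that the transition state would be late does not hold: judged by how far the bond changes have come, the transition state is central.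

B: And the two bonds relative to each other?

A: On the sequence, the forecast that C9-H9 would change before N2-H9 along the path does not hold: along the path C9-H9 and N2-H9 change together.

B: What remains beyond the top? Look at the separation of H9 from C9 near the product end.

A: There the calculation finds that at 94% of the stretch of the path in which the bonds change the electronic energy at B3LYP-D3(BJ)/def2-SVP in the gas phase is 69.0 kcal/mol above the minimum at the reactant end of the path, with N2-H9 at 1.06 Å (bond order 0.77), C9-H9 at 2.07 Å (0.10).

B: Any second event along the way?

A: On the shape of the path, the blind forecast that the path would run in one stage holds: the path runs in one stage.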